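The vinyl member: `C=C/[CH:6]=[N+:4](\C)[CH2-:1].C[Se][CH:5]=[CH2:7]>>C=C[C@H:6]1[N:4](C)[CH2:1][C@@H:5]([Se]C)[CH2:7]1`

The acetyl member: `CC(=O)/[CH:6]=[N+:4](\C)[CH2-:1].C[Se][CH:5]=[CH2:7]>>C[Se][C@@H:5]1[CH2:1][N:4](C)[C@H:6](C(C)=O)[CH2:7]1`

Taken from left to right as drawn, the one reaction is a 1,3-dipolar cycloaddition of an azomethine ylide to an alkene and so is the other.

Both members share the same alkene, with a methylseleno group on C5 and C7 as its methylene end, and the same reacting chain of the ylide, C6, N4 and C1, with a methyl group on N4. The left-hand side of each reaction holds two molecules, the ylide and the alkene. In the ylide, N4 carries a formal positive charge and C1, a methylene end, a formal negative charge. The right-hand side of each reaction is one uncharged molecule, built on a ring of five atoms: N4, C1, C5, C7 and C6. Two bonds stand there that the left-hand side lacks, C6-C7 and C1-C5. C6-N4 and C7-C5, drawn double on the left, each drop to a single bond on the right. The one group changed is the group on C6: a vinyl group in the vinyl member, an acetyl group in the acetyl member. On the left-hand side it stands on the ylide carbon with the double bond to N4; on the right-hand side it stands on the ring carbon joined to N4 and C7. On both sides, it sits directly on an atom whose bonds change.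

The structures of reactants and products were optimised once, at B3LYP-D3(BJ)/def2-SVP, and their harmonic frequencies come from that level too; both reaction energies are defined alike: the difference between the separate, relaxed molecules of the two sides, with the left-hand side subtracted; lower means further towards the negative; at 1.0 kcal/mol or less apart, two reaction energies are too close to call; only the kind of energy changes; level and medium stay B3LYP-D3(BJ)/def2-SVP and the gas phase; in the free energies the temperature is 298.15 K and each molecule is an ideal gas at 1 atm; both reactions join two molecules into one; the entropy lost with the free motion of two molecules enters only the free energy, with a plus sign.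

The reaction energies in electronic energy are -61.1 kcal/mol (the vinyl member) and -52.7 kcal/mol (the acetyl member); the two differ by 8.4 kcal/mol, with the vinyl member the lower.

In free energy, -43.0 kcal/mol is computed as the reaction energy of the vinyl member, -34.9 kcal/mol as that of the acetyl member: a difference of 8.1 kcal/mol, and the vinyl member lies lower.

Subtracting the vinyl member's reaction energy from the acetyl member's gives the energy of a formal exchange: the acetyl member's reaction forwards, the vinyl member's backwards.

Between electronic energy and free energy the shifts in reaction energy are +18.1 kcal/mol for the vinyl member, +17.8 kcal/mol for the acetyl member; the difference reads +8.4 kcal/mol in electronic energy and +8.1 kcal/mol in free energy and so changes by 0.3 kcal/mol.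

For this class the count runs over 381 pairs, which draw on 354 reactions: a reaction energy shifts by 18.6 kcal/mol in the median, a difference by 0.5 kcal/mol (sizes only); eight in ten differences change by 1.0 kcal/mol at most; a lower member is named in electronic energy in 298 pairs; in free energy that member stays lower in 278, gives way in none, and the call is too close in 20; this pair is part of that count.

For one more pair from the class, estimate the difference in free energy by the one in electronic energy; eight times out of ten the two lie within 1.0 kcal/mol; in 278 of the 298 ranked pairs the lower member stays the same; the 0.5 kcal/mol of a difference compares with 18.6 kcal/mol for a reaction energy on its own: at least double; agreement between the two settings is counted; the accuracy of the harmonic treatment is a separate matter.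

The rule, applied to this pair, misses by 0.3 kcal/mol, within the 1.0 kcal/mol allowed; the vinyl member stays the lower member, in electronic energy and in free energy.

How often such an estimate holds was counted on some computed cases of the class; for further cases it may hold less often.

With the geometries unchanged, a better level, ωB97M-V/def2-TZVP, gives electronic reaction energies of -69.5 kcal/mol for the vinyl member and -59.0 kcal/mol for the acetyl member.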